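Let us put both partners on the board: `N#C[C:4]#[N+:6][O-:8]` and `O=C[C:5](F)=[CH2:9]`. In the left-hand molecule, C4 carries the cyano group and is triply bonded to N6, and N6 carries O8; nitrogen has the formal plus charge and oxygen the formal minus. In the right-hand molecule, C5 carries a fluorine and a formyl group and is double-bonded to C9, and C9 is a bare methylene end with nothing on it but two hydrogens. We have two reacting ends on each partner, and that gives us two ways to pair them up.

Each pairing makes two new bonds and closes a five-membered ring. On the substituted carbon at carbon path, C4-C5 forms and O8-C9 forms, and we arrive at `N#C[C:4]1=[N:6][O:8][CH2:9][C@:5]1(F)C=O`. On the substituted carbon at oxygen path, C4-C9 forms and O8-C5 forms, and we arrive at `N#C[C:4]1=[N:6][O:8][C@:5](F)(C=O)[CH2:9]1`. In both cases C5-C9 drops to a single bond and C4-N6 drops to a double bond. The fork comes down to one question: which end of the left-hand molecule meets C5?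

What would one say with only these drawings in hand? The forecaster reasoned that the slim oxygen end O8 would suit C5 with its two groups. The forecaster expected that C4 with its cyano group would go to the methylene C9, where nothing would block it. The forecaster thought that a filled-orbital lobe at C9 would pair well with the empty-orbital lobe at C4. The forecaster argued that the fluorine on C5 would stabilise that carbon through lone-pair donation as its bond to oxygen formed. It judged that an opposing pull from the carbonyl would be real but outweighed by these effects. The forecaster expected that the substituted carbon at oxygen path would have the lower barrier, by a moderate but clear margin.

For the energies that come next, barriers are counted from the separated molecules; unless something else is named they are given in electronic energy, in the gas phase, at ωB97M-V/def2-TZVP//B3LYP-D3(BJ)/def2-SVP. On the ordering of the two paths, the blind forecast that the substituted carbon at oxygen path would have the lower barrier holds: the barrier in electronic energy above the separated molecules at ωB97M-V/def2-TZVP//B3LYP-D3(BJ)/def2-SVP in the gas phase on the substituted carbon at oxygen path, 11.6 kcal/mol, is lower than that on the substituted carbon at carbon path, 16.1 kcal/mol. The blind forecast of 2.5 kcal/mol for the gap by which the substituted carbon at oxygen path would lie below the other, both barriers taken in electronic energy above the separated molecules at ωB97M-V/def2-TZVP//B3LYP-D3(BJ)/def2-SVP in the gas phase, came out 2.0 kcal/mol too small, which counts as a hit.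

Now we go to the saddle points themselves. Both share an outline: the reacting atoms form a ring of five atoms, and the carbonyl of the formyl group is s-cis to the reacting C5-C9 double bond. When we speak of progress in a bond, by bond order is meant the Wiberg bond order in the IAO basis, at B3LYP-D3(BJ)/def2-SVP. We look at the two forming bonds in each structure, and the optimised geometry of one saddle point has 2.23 Å for C4-C5 and 2.19 Å for O8-C9 at the transition state of the substituted carbon at carbon path. O8-C9 and C4-C5 are about equally far along at the transition state of the substituted carbon at carbon path. Its rival has 2.18 Å for C4-C9 and 2.50 Å for O8-C5 at the transition state of the substituted carbon at oxygen path. C4-C9 is further along than O8-C5 at the transition state of the substituted carbon at oxygen path.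

Now the gap between the two paths: the barrier in electronic energy above the separated molecules at ωB97M-V/def2-TZVP//B3LYP-D3(BJ)/def2-SVP in the gas phase of the substituted carbon at oxygen path lies 4.5 kcal/mol below that of the substituted carbon at carbon path. The substituted carbon at oxygen path is favoured over the substituted carbon at carbon path, of the paths computed.

What sets the two saddle points apart? We can ask how far the forming bonds have come on average. The mean share of their change in bond order that the two forming bonds have made at the transition state of the substituted carbon at oxygen path, 22%, is smaller than that at the transition state of the substituted carbon at carbon path, 29%. And how evenly do the two forming bonds move? The synchronicity at the transition state of the substituted carbon at oxygen path, 0.65, is smaller than that at the transition state of the substituted carbon at carbon path, 0.97. Where on the road from the reactants to the ring do these structures stand? The transition state is early in both paths.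

We turn to the two rings themselves, and the reaction energy in electronic energy between the separate, relaxed molecules of the two sides at ωB97M-V/def2-TZVP//B3LYP-D3(BJ)/def2-SVP in the gas phase on the substituted carbon at carbon path, -46.1 kcal/mol, is higher than that on the substituted carbon at oxygen path, -55.4 kcal/mol. We come back to the barriers once more: the barrier in electronic energy above the separated molecules at B3LYP-D3(BJ)/def2-SVP in the gas phase on the substituted carbon at oxygen path, 7.8 kcal/mol, is lower than that on the substituted carbon at carbon path, 13.3 kcal/mol.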